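`[H]/N=[C:6](/N/C(=N/[H])[C:7](O)=[O:9])[O:5]C`

The bonds that have to be made and broken run between C6, C7, O5 and O9, the labelled atoms of this reaction: `[H]/N=[C:6](/N/C(=N/[H])[C:7](O)=[O:9])[O:5]C>>[H]/N=[C:6]1/N/C(=N/[H])[C:7](O)([O:5]C)[O:9]1`. What changes in this step is this: two carbon-oxygen bonds form, a carbon-oxygen bond breaks and a carbon-oxygen double bond becomes a single bond; the class of this step holds steps that start from one molecule, taken from two public data sets and computed anew, that share one pattern of such changes with it. The class takes in which changing bonds share an atom and leaves out all else in a structure; in size the members go up to 10 non-hydrogen atoms.

The reactant is one open chain. At one end stands C6, a carbon with three neighbours: the oxygen O5, which carries a methyl group; a nitrogen that bears a hydrogen and is double-bonded to C6; and a second nitrogen, also bearing a hydrogen, which links C6 to the middle carbon of the chain. That middle carbon has its own double bond to a nitrogen bearing a hydrogen, and its remaining bond goes to C7. C7 is the carbon of a carboxylic acid group: it bears a hydroxyl group and the double-bonded oxygen O9.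

C6-O5 breaks, and O5, with its methyl group, forms the new bond C7-O5. O9 forms the new bond C6-O9, and C7-O9 drops to a single bond. At the saddle point, C6, O5, C7 and O9 are the reacting atoms, joined in a ring of four atoms.

The product has a ring of five atoms, closed by O9 between C6 and C7. C7 now bears the hydroxyl group, the methoxy oxygen O5 and the ring oxygen O9, and C6 has O9 where O5 stood.

In this class one molecule passes through the saddle point; its barriers here are measured from the minimum at the reactant end of the path, at B3LYP-D3(BJ)/def2-SVP, gas phase, on that level's own geometries and harmonic frequencies. Zero-point energy is what a molecule's vibrations keep at absolute zero; a barrier takes in its change from starting point to saddle point. With zero-point energy the barrier of this step reads 58.0 kcal/mol, in electronic energy 61.0 kcal/mol: they differ by the correction, -3.0 kcal/mol. 65 of this class's steps give a median correction of -1.8 kcal/mol; their middle four fifths span -3.2 kcal/mol to -1.1 kcal/mol; the step told here lies inside that range. An estimate for a further step of the class: its electronic barrier with 1.8 kcal/mol taken off, give or take 1.4 kcal/mol; at least four counted steps in five bear that out. The rule's answer for this step is 59.2 kcal/mol, the calculated barrier 58.0 kcal/mol; they part by 1.2 kcal/mol: inside the margin.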